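The bonds you have to make and break stand in this drawing, `C[Si](C)(C)[O:4][C:2][CH3:1]>>C[Si](C)(C)[O:4][CH:2]=[CH2:1]`: H1-C2 forms and H1-C1 breaks. The step drawn here, read from left to right, is a 1,2-shift of hydrogen in a singlet carbene. What do you have on the left? Start at the silicon end. A silicon atom bears three methyl groups and is bonded to the oxygen O4, so the group on O4 is a trimethylsilyl group. O4 is bonded to C2, and C2 is the carbene carbon. How many neighbours does C2 have? Two: O4 and C1. You will find no hydrogen on C2 in the reactant. Next to it, C1 is a methyl carbon: it bears three hydrogens, and H1 is one of them. Those two carbons, C1 and C2, are the whole chain beyond O4. Which atom changes its place? H1, and it passes from C1 to the neighbouring C2. The other two hydrogens on C1 remain on C1, and the trimethylsilyl group remains on O4. C2-O4 is drawn as a single bond on both sides. Count the atoms on the left and on the right and you will find the same ones: the two structures are isomers. What is new on the right? C1-C2 rises to a double bond, C2 now bears the former H1 beside O4, and C1 is a methylene end with two hydrogens. The product is a trimethylsilyl vinyl ether. On geometries from B3LYP-D3(BJ)/def2-SVP throughout: electronic energies in the gas phase, with barriers from the reactant at its lowest located minimum. 21.9 kcal/mol at B3LYP-D3(BJ)/def2-SVP, 22.7 kcal/mol at B3LYP-D3(BJ)/def2-TZVP: this step's barrier moves by +0.8 kcal/mol between the two. Among the 117 steps of its class computed alike the median move is +1.0 kcal/mol; between +0.3 kcal/mol and +1.8 kcal/mol lie eight of ten: this step lies inside that span. Add the class's median to a barrier at B3LYP-D3(BJ)/def2-SVP: in eight of ten or more of these steps the sum lay within 0.8 kcal/mol of the barrier at B3LYP-D3(BJ)/def2-TZVP; on a next step of the class allow for as much. This step's own sum, 22.9 kcal/mol, misses its barrier at B3LYP-D3(BJ)/def2-TZVP by 0.2 kcal/mol: within the allowance; without the median added the miss is 0.8 kcal/mol; this step is one of the 117 steps counted.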